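`CCC[C@H:3]([C:9](C)=[O:4])[SiH:8](C)C>>CCC/[CH:3]=[C:9](/C)[O:4][SiH:8](C)C`

`C[C:9](=[O:4])[C@H:3](c1ccoc1)[SiH:8](C)C>>C/[C:9]([O:4][SiH:8](C)C)=[CH:3]/c1ccoc1`

Each of the two reactions drawn here, read from left to right, is a 1,3-shift of a silyl group from carbon to oxygen.

The single change between the two structures is the group on C3: a straight propyl chain in the propyl member, a furan ring in the 3-furyl member. The furan ring has five atoms, four carbons and one oxygen, and it is joined through a ring carbon that has no bond to the ring oxygen. Every other atom is the same in both.

Each starting molecule is a ketone. C9 is the carbonyl carbon, double-bonded to O4 and carrying a methyl group. Its neighbour C3 is a stereocentre carrying one hydrogen, the varied group and Si8. Si8 carries one hydrogen and two methyl groups, and these stay on it.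

In both members, the Si8-O4 bond forms and the Si8-C3 bond breaks. C3-C9 rises to a double bond, and C9-O4 drops to a single bond. The varied group therefore stands directly on a reacting atom.

Each product is a silyl enol ether: O4 links Si8 to C9, and C9 carries the methyl group and the double bond to C3, which keeps its hydrogen and its propyl or 3-furyl group.

No structure is optimised anew for the other kind of energy: geometries and harmonic frequencies are those of B3LYP-D3(BJ)/def2-SVP; which barrier is the lower is said only for gaps over 1.0 kcal/mol; both members' barriers are counted from the reactant at its lowest located minimum; the numbers compared are barriers at B3LYP-D3(BJ)/def2-SVP in the gas phase; to get the zero-point-corrected energy, the harmonic vibrations' zero-point energy is added to the electronic energy.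

In electronic energy the calculation gives 37.0 kcal/mol for the propyl member and 35.2 kcal/mol for the 3-furyl member; between the two lies a gap of 1.8 kcal/mol, the 3-furyl member being the lower.

In the zero-point-corrected energy the barrier is 36.2 kcal/mol for the propyl member and 34.2 kcal/mol for the 3-furyl member, a gap of 2.0 kcal/mol with the 3-furyl member as the lower.

Between electronic energy and the zero-point-corrected energy the two barriers move by -0.8 kcal/mol (the propyl member) and -1.0 kcal/mol (the 3-furyl member); the gap between the two, counted as the 3-furyl member's barrier less the propyl member's, changes from -1.8 kcal/mol to -2.0 kcal/mol, by 0.2 kcal/mol.

With 196 pairs of 185 reactions of this class counted, the median size of a barrier's move is 0.9 kcal/mol, that of a gap's move 0.2 kcal/mol; 0.3 kcal/mol or less holds for eight of ten gaps; among the 127 pairs with a called gap in electronic energy the order is the same in the zero-point-corrected energy for 122, the other way round for none and too close to call for 5; the count holds this pair too.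

If a further pair of this class is in question, the gap in electronic energy stands for the gap in the zero-point-corrected energy, give or take 0.3 kcal/mol in eight cases of ten; the barriers themselves move at least twice as far: 0.9 kcal/mol in the median against 0.2 kcal/mol; these numbers leave aside how near the harmonic treatment comes to the truth.

For this pair the gap's move is 0.2 kcal/mol: within the 0.3 kcal/mol of eight in ten; the order of the two holds, with the 3-furyl member the lower in electronic energy as in the zero-point-corrected energy.

How often such an estimate holds was counted on some computed cases of the class; for further cases it may hold less often.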